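At the reactant end of the path, before any bond has started to change, the molecule is the open-chain ketone `C=C/C=C\C(=O)C(F)(F)F`, and the reaction with its labelled atoms is `FC(F)(F)[C:6](/[CH:5]=[CH:4]\[CH:7]=[CH2:9])=[O:8]>>FC(F)(F)[C:6]1=[CH:5][CH:4]=[CH:7][CH2:9][O:8]1`. The step drawn here, read from left to right, is a 6 pi electrocyclic ring closure.

The chain of reacting atoms can be read off the left-hand structure. O8 is doubly bonded to C6, C6 singly to C5, C5 doubly to C4, C4 singly to C7, and C7 doubly to C9. Three double bonds thus alternate with two single bonds along six atoms, with O8 at one end and C9 at the other. The central double bond, between C4 and C5, is drawn cis: C6 and C7 stand on the same side of it.

The substituents are few. C6 carries the trifluoromethyl group, so this group sits on a reacting atom and directly next to O8 and C5. C5, C4 and C7 bear one hydrogen each. C9 is a methylene end with two hydrogens, and O8 bears nothing beyond its link to C6. No hydrogen changes its place in this step, and the trifluoromethyl group stays on C6.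

The right-hand structure is `FC(F)(F)[C:6]1=[CH:5][CH:4]=[CH:7][CH2:9][O:8]1`. One bond forms: C9-O8 joins the two ends of the chain, so a six-membered ring of five carbons and one oxygen closes. No bond breaks as drawn. The other five bonds of the ring change order. C6-O8 drops to a single bond, and C5-C6 rises to a double bond. C4-C5 drops to a single bond, and C7-C4 rises to a double bond. C9-C7 drops to a single bond. The three double bonds of the open chain have therefore become two double bonds in the ring, with the new single bond between carbon and oxygen as the third pair of electrons. In the ring, O8 links C6 to C9, C6 holds the trifluoromethyl group, and C9 remains a methylene, now saturated, between O8 and C7.

How far has the new bond between C9 and O8 come at the saddle point of this path?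

Counted from the minimum at the reactant end of the path, the energies are electronic, at B3LYP-D3(BJ)/def2-SVP in the gas phase; how far a bond has come is measured by the share made of its change in Wiberg bond order from end to end of the path. 16.4 kcal/mol up to the saddle point, -5.9 kcal/mol from end to end of the path. The saddle point has C9-O8 at 1.98 Å (bond order 0.38). The 174 steps of its class, computed alike, have a median of 40% for how far the forming bond has come at the saddle point, and eight of ten lie between 37% and 41%; here it is 38%: this step lies at the lower edge of that span, within a point of its end. Up to a reaction energy of -22.7 kcal/mol, their median, these steps make up the more downhill half, with saddle points at a median of 41%; the other half at 39%: 2 points apart, the more downhill half the further along, but step by step the tie is weak (a correlation of -0.45 between reaction energy and progress; short of -0.50): in this class the two halves do not part clearly; this step is of the less downhill half. Three classes, computed alike and ordered by their median reaction energies, each with that median and, behind it, the median of how far the bonds have come at its saddle points: a 1,3-dipolar cycloaddition of a nitrile oxide to an alkyne, 118 steps: -76.2 kcal/mol, 18%; this step's class, 174 steps: -22.7 kcal/mol, 40%; an ester pyrolysis (syn elimination of an acid from a carboxylic or carbonic ester), 54 steps: +9.6 kcal/mol, 53%. In this step's class the bonds have come within 3 points of the class's median in eight of ten or more of the steps: so much to allow for on a next step of the class.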